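`O[CH:2]=[O:8].C/[CH:3]=[CH:9]\N`

Methyl on C3, amino on C9, hydroxyl on C2: these groups stand at the reacting atoms of `O[CH:2]=[O:8].C/[CH:3]=[CH:9]\N>>C[C@H:3]1[C@@H:2](O)[O:8][C@H:9]1N`. A class here gathers steps in which the same bonds change; in this step a carbon-carbon bond forms, a carbon-oxygen bond forms, a carbon-carbon double bond becomes a single bond and a carbon-oxygen double bond becomes a single bond; its fellow members are steps that start from two molecules, from a public data set, recomputed here. Of a structure only the changing bonds, and which of them have an atom in common, decide on membership; 10 non-hydrogen atoms is the largest member's size.

What are the two molecules? One is formic acid: C2 carries one hydrogen and the hydroxyl group, and it is double-bonded to O8. The other is a propene with an amino group at the end of its chain: C3 and C9 each carry one hydrogen, and the methyl group on C3 and the amino group on C9 stand cis across their double bond.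

Which bonds change? C3-C2 forms, joining the alkene carbon that bears the methyl group to the carbonyl carbon of the acid. C9-O8 forms, joining the alkene carbon that bears the amino group to the carbonyl oxygen. C9-C3 drops to a single bond, and C2-O8 drops to a single bond.

What is new in the product? It holds a four-membered ring of three carbons and one oxygen. C2 now bears the hydroxyl group and one hydrogen, C3 the methyl group and one hydrogen, C9 the amino group and one hydrogen, and O8 links C2 and C9 as the ring oxygen.

Geometries from B3LYP-D3(BJ)/def2-SVP; on them electronic energies in the gas phase, barriers from the separated molecules. -1.0 kcal/mol: by so much this step's barrier moves from M06-2X/def2-TZVP, 35.9 kcal/mol, to ωB97M-V/def2-TZVP, 34.9 kcal/mol. In its class, 193 steps computed alike, the same change comes to -1.5 kcal/mol in the median and to between -2.3 kcal/mol and -0.9 kcal/mol in eight of ten: this step lies inside that span. For a next step of this class computed alike, add the class's median to its barrier at M06-2X/def2-TZVP and allow 0.8 kcal/mol either way for the barrier at ωB97M-V/def2-TZVP: eight of ten or more of the counted steps lay inside. Left as it stands, this step's 35.9 kcal/mol at M06-2X/def2-TZVP lies 1.0 kcal/mol from its barrier at ωB97M-V/def2-TZVP; adding the median gives 34.4 kcal/mol and leaves 0.5 kcal/mol: within the allowance. This step belongs to the 193 steps counted.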